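Let us begin with what the forecaster had in front of it: the two structures, the bonds that change, the level, the medium and the question. It had no number from the calculation. You get the same view now: `[cH:4]1[c:6](Cl)cc(Nc2c3c(ncn2)nc[nH]3)[c:7]([O:8][CH2:9][CH:3]=[CH2:10])[cH:1]1>>c12c(ncnc1NC1[C:7]([C@H:1]([CH2:10][CH:3]=[CH2:9])[CH:4]=[C:6](Cl)C=1)=[O:8])nc[nH]2`.

As drawn, the step is the Claisen rearrangement of an allyl aryl ether.

What can you read off the drawing? In the reactant, C7 of the benzene ring carries O8, and O8 carries the allyl chain through C9. That chain runs on through C3 to the terminal carbon C10. C1, next to C7, bears a hydrogen, the chlorine stands on C6, and the other neighbour of C7 carries the amino link to the fused ring system. Which bonds must change? C10-C1 forms and C9-O8 breaks. In the product, O8 is a carbonyl oxygen on C7, C1 bears both a hydrogen and the allyl group, C3-C9 becomes double, and C10-C3 becomes single.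

How high should the barrier be? The forecaster reasoned that the main cost would be the loss of the aromatic ring. It judged that the substituents would change this only slightly. The chlorine should have a weak inductive effect. A weak contact from the amino group to O8 should stabilise the reactant. That contact should persist in part at the transition state, so the two effects should roughly cancel. The purine-like ring was thought to be too remote to matter. Polar stabilisation of the transition state should be absent in the gas phase.

And the lengths of the two changing bonds? The forecaster reasoned that C9-O8 should be stretched because the oxygen would be a good leaving partner with phenoxide-like and then carbonyl character. It expected C10-C1 to be long as well. Attack on the aromatic carbon should begin only once the allyl fragment had largely loosened.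

Now for the calculation: the zero is the reactant-side minimum, in gas-phase electronic energy. Geometries and energies were taken from a neural network potential named OrbMol v2.

What is the energy balance of the step? You find a reaction energy of 11.0 kcal/mol, from one end of the path to the other. And how high is the climb? The saddle point gives a barrier of 35.4 kcal/mol; the blind forecast of 37.0 kcal/mol for the barrier proved 1.6 kcal/mol too high. The barrier comes from a single initial conformer.

Next, what does the saddle point look like? Wiberg bond orders are those of GFN2-xTB. For the two bonds drawn as forming and breaking, the structure shows C10-C1 with a bond order of 0.34 in the transition structure and C9-O8 with a bond order of 0.30. Inside the ring you read C7-C1 with a bond order of 1.21, C1-C4 with a bond order of 1.26 and C4-C6 with a bond order of 1.54. On the oxygen side stands O8-C7 with a bond order of 1.41. In the allyl chain the same structure has C3-C9 with a bond order of 1.50 and C10-C3 with a bond order of 1.45.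

Now take the distances, and look at the breaking bond. In the optimised structures you see C9-O8 measuring 1.45 Å at the start of the path and C9-O8 measuring 2.09 Å at the saddle point. The forecast of 2.15 Å for C9-O8 was 0.06 Å too long.

What about the new bond? Here the calculation finds C10-C1 measuring 1.56 Å at the end of the path and C10-C1 measuring 2.16 Å at the saddle point. The forecast of 2.35 Å for C10-C1 proved 0.19 Å too long. The potential mimics ωB97M-V/def2-TZVPD. A fit to DFT on similar steps lowered the energy of the saddle point by three tenths of a kcal/mol. Not drawn is a hydrogen bond at all three points, from a hydrogen on nitrogen to O8.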